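The drawn structure `CC(C([O:6][C@H:9]1[C@H:4]([O:1]C(=O)C(C)(C)C)[C@H:5]([O:10][C@@H:2]([O:8][C@H:7]2[C@H]3C(CC=C3CC)=CC(O2)=O)[C@@H:11]1[O:3]C(C(C)(C)C)=O)[CH2:12]C)=O)(C)C` begins at an ethyl group on the alkene of a cyclopentene ring. That ring is fused to an unsaturated lactone, whose ring oxygen is bonded to the acetal carbon C7. From C7, the exocyclic oxygen O8 leads to C2, a carbon of the sugar ring C2-C11-C9-C4-C5-O10. C2 carries two oxygens, O8 outside the ring and O10 within it. Around the ring, pivalate esters are attached through O3 on C11, O6 on C9 and O1 on C4, each ending in a tert-butyl group. C5 carries an ethyl group attached through C12 and is bonded to O10, which closes the ring. Behind both geometries and energies stands OrbMol v2, which is a neural network potential. The drawing leaves several matters open: what the ring does, which chair it starts from, what form it reaches, how deep its puckering runs at each point, and whether the link to the bicyclic lactone takes part. The motion is a tetrahydropyran ring moving out of its chair. The chair is the one in which O8 on C2 is equatorial, O3 on C11 is equatorial, O6 on C9 is equatorial, O1 on C4 is equatorial and C12 on C5 is equatorial. A chair lies at the start and a boat-like form at the end. The potential stands in for ωB97M-V/def2-TZVPD. The ring's puckering amplitude is 0.58 Å in the chair, 0.54 Å at the saddle point and 0.69 Å in the boat-like form. O8-C2 turns as well on the way. Numbers mean gas-phase electronic energy, counted from the starting form. Passage from the chair to the boat-like form crosses a barrier of 7.7 kcal/mol. The path was traced from a single starting conformer. Counted from the start, the final form is 5.7 kcal/mol higher, leaving 2.0 kcal/mol for the reverse step. Other ways out of this chair, and the other chair, were not computed.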